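The question set is to trace the step `N#Cc1cccc(-c2ccc[c:8]([N:9]=[N+:6]=[N-:5])[n:1]2)c1>>N#Cc1cccc(-c2ccc[c:8]3[n:9][n:6][n:5][n:1]23)c1` along its path from reactant to product, and to state where its transition state lies and how high its barrier stands.

At the reactant end stands `N#Cc1cccc(-c2ccc[c:8]([N:9]=[N+:6]=[N-:5])[n:1]2)c1`, a pyridine ring with a substituent on each of the two carbons next to the ring nitrogen N1. One of these carbons, C8, carries the azide group, a chain of three nitrogens in the sequence N9, N6, N5. N9 is the atom bound to C8, N6 bears a formal positive charge, and N5, the end of the chain, bears a formal negative charge. The other carbon next to N1 carries a benzene ring with a cyano group. As drawn, the chain and N1 are joined only through C8.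

The drawn product is `N#Cc1cccc(-c2ccc[c:8]3[n:9][n:6][n:5][n:1]23)c1`, in which N5 is bound to N1. N9 stays bound to C8 on both sides, and N6 stays between N9 and N5. The benzene ring with its cyano group is the same on both sides and stays attached to the pyridine carbon that bears it.

The product holds a five-membered ring fused to a six-membered ring.

As drawn, from left to right, this step is an azide-tetrazole ring closure.

N1-N5 is the one bond that forms, and no bond is marked as breaking. For what comes next, by bond order is meant the Wiberg bond order in the IAO basis. Further bonds that change in computed bond order include C8-N9 and N6-N5; in the Kekulé form of the drawing, N6-N5 stays double, while C8-N9 becomes double and N9-N6 and C8-N1 end as single bonds.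

What follows is electronic energy at B3LYP-D3(BJ)/def2-SVP in the gas phase wherever nothing else is named, with each barrier counted from the minimum at the reactant end of the path.

The atoms to watch along the path are N1 and N5. In the calculation, 24% into the stretch of the path in which the bonds change, the electronic energy at B3LYP-D3(BJ)/def2-SVP in the gas phase stands at 18.8 kcal/mol above the minimum at the reactant end of the path; N1-N5 is 2.22 Å long (bond order 0.22).

Where does the transition state lie? The transition state lies at 50% of the stretch of the path in which the bonds change.

How far have the bond changes come at that point? Judged by how far the bond changes have come, the transition state is early.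

How high is the barrier? The calculation gives a barrier in electronic energy above the minimum at the reactant end of the path at B3LYP-D3(BJ)/def2-SVP in the gas phase that comes to 21.2 kcal/mol, beside a barrier in electronic energy above the minimum at the reactant end of the path at ωB97M-V/def2-TZVP//B3LYP-D3(BJ)/def2-SVP in the gas phase that comes to 20.2 kcal/mol.

How many stages does the path have? The path has a single stage.

Where does the new bond between N1 and N5 reach the middle of its change? N1-N5 reaches half of its change at 60% of the stretch of the path in which the bonds change.

The next point again concerns N1 and N5: 97% into the stretch of the path in which the bonds change, the electronic energy at B3LYP-D3(BJ)/def2-SVP in the gas phase stands at 8.5 kcal/mol above the minimum at the reactant end of the path; N1-N5 is 1.45 Å long (bond order 1.08).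

The point at 97% of that stretch is not the path's end: its energy stands 4.5 kcal/mol above the minimum at the product end of the path.

The step carries a reaction energy of 4.0 kcal/mol in electronic energy between the minima at the two ends of the path at B3LYP-D3(BJ)/def2-SVP in the gas phase.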